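How far along its path from the two partners to the product does the saddle point of this step lie, and where does that place it among the steps of its class?

The groups on and next to the reacting atoms can be read off the structures as drawn. One partner, `CC(=O)[N-:9][N+:6](C)=[CH2:7]`, holds a chain of three reacting atoms: N9, N6 and C7. N9 carries a formal negative charge and an acetyl group, attached through its carbonyl carbon. N6, the middle atom, carries a formal positive charge and a methyl group. C7 is a methylene end with two hydrogens, double-bonded to N6. The other partner, `C/[CH:1]=[CH:8]/[N+](=O)[O-]`, is an alkene drawn trans. C1 carries a methyl group and one hydrogen, and C8 carries a nitro group and one hydrogen. The whole reaction as drawn is `CC(=O)[N-:9][N+:6](C)=[CH2:7].C/[CH:1]=[CH:8]/[N+](=O)[O-]>>CC(=O)[N:9]1[N:6](C)[CH2:7][C@@H:1](C)[C@@H:8]1[N+](=O)[O-]`.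

The step drawn here, read from left to right, is a 1,3-dipolar cycloaddition of an azomethine imine to an alkene.

The azomethine imine meets the two alkene carbons with both ends of its chain. The methylene end C7 bonds to the methyl-bearing C1, and the acetyl-bearing N9 bonds to the nitro-bearing C8. Two bonds form in the same step, C7-C1 and N9-C8. C7-N6 drops to a single bond, and C1-C8 drops to a single bond. No bond is drawn as breaking, and N9 and N6 stay joined to each other.

The product, `CC(=O)[N:9]1[C@@H:8]([N+](=O)[O-])[C@H:1](C)[CH2:7][N:6]1C`, is a saturated five-membered ring of two nitrogens and three carbons. Going round it, the atoms run N9, N6, C7, C1, C8 and back to N9. The formal charges on N9 and N6 are gone in the product, while the nitro group keeps its own charges as drawn. N9 still carries the acetyl group and N6 still carries the methyl group, so the two nitrogens of the ring each bear one substituent. C7 remains a methylene, now between N6 and C1. C1 and C8 each keep their group and their hydrogen, and both are drawn as stereocentres, with the nitro-bearing C8 standing directly beside N9. The path between these ends passes through a transition state of exo shape.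

Counted from the complex of the two partners, the energies are electronic, at B3LYP-D3(BJ)/def2-SVP in the gas phase; how far a bond has come is measured by the share made of its change in Wiberg bond order from end to end of the path. The barrier comes to 7.0 kcal/mol, the reaction energy to -36.7 kcal/mol. At the saddle point C7-C1 measures 2.09 Å (bond order 0.43) and N9-C8 measures 2.35 Å (bond order 0.24). There the two forming bonds have come 31% of their way on the mean; in its class, 120 steps computed alike, the median is 31% and eight of ten lie between 27% and 34%: this step lies inside that span. These steps split at their median reaction energy, -37.5 kcal/mol: the more downhill half has its saddle points at a median of 31%, the other half at 32%: within a point of each other: in this class the two halves do not part; this step is of the less downhill half. Beside two other classes computed alike, from the most downhill on, each with its median reaction energy and the median of how far the bonds have come at its saddle points: this step's class, 120 steps: -37.5 kcal/mol, 31%; a propargyl Claisen-type [3,3]-sigmatropic rearrangement to an allene, 120 steps: -24.9 kcal/mol, 38%; a retro-hetero-Diels-Alder loss of carbon dioxide from a 3,6-dihydro-2-pyranone to a diene, 409 steps: -0.4 kcal/mol, 53%. Within 4 points of the median of this step's class: there lie eight of ten or more of its steps, and so much a next step of the class has to allow for.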